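`[CH2:2]=[CH:6][CH:8]=[CH2:4].c1cc(C[CH:5]=[O:7])co1`

Question: what does a nitro group on C4, set in place of hydrogen, do to the barrier of the ring closure between a diene and an aldehyde?

The hydrogen member is drawn as `[CH2:2]=[CH:6][CH:8]=[CH2:4].c1cc(C[CH:5]=[O:7])co1>>c1cc(C[C@@H:5]2[CH2:2][CH:6]=[CH:8][CH2:4][O:7]2)co1`. Its partners are the diene `[CH2:2]=[CH:6][CH:8]=[CH2:4]` and the aldehyde `[O:7]=[CH:5]Cc1ccoc1`. In the nitro member the diene is `[CH2:2]=[CH:6]/[CH:8]=[CH:4]/[N+](=O)[O-]`, and the aldehyde stays the same. C2 is a methylene end in both members. C5 is the carbonyl carbon, and it carries a methylene group that leads to a furan ring. C4 is the other diene terminus, and it bears hydrogen in one member and the nitro group in the other. The varied group sits directly on an atom that gains a bond. Two bonds form, C2-C5 and C4-O7, and they close a six-membered ring with O7 in it. C2-C6, C4-C8 and C5-O7 drop to single bonds, and C6-C8 rises to a double bond.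

The forecaster reasoned that the carbonyl was the electron-poor partner with C5 as its electrophilic end. It expected the reaction to run best with a diene able to lend density to C5. The forecaster thought that the nitro group would drain the diene and weaken that donation. It argued that attack of O7 at the nitro-bearing carbon would bring no compensation. The forecaster concluded that the hydrogen member would have the lower barrier, and it guessed a noticeable gap to the nitro member.

What follows is electronic energy at ωB97M-V/def2-TZVP on geometries from B3LYP-D3(BJ)/def2-SVP in the gas phase, with each barrier counted from the separated molecules, wherever nothing else is named. The blind forecast that the hydrogen member would have the lower barrier holds: the barrier in electronic energy above the separated molecules at ωB97M-V/def2-TZVP//B3LYP-D3(BJ)/def2-SVP in the gas phase for the nitro member, 26.6 kcal/mol, is higher than that for the hydrogen member, 25.4 kcal/mol. As to the size of the gap, the blind forecast of 3.0 kcal/mol for the gap by which the hydrogen member would lie below the other, both barriers taken in electronic energy above the separated molecules at ωB97M-V/def2-TZVP//B3LYP-D3(BJ)/def2-SVP in the gas phase, came out 1.8 kcal/mol too large, which counts as a hit. Set side by side in the calculation, the barrier in electronic energy above the separated molecules at ωB97M-V/def2-TZVP//B3LYP-D3(BJ)/def2-SVP in the gas phase of the nitro member lies 1.2 kcal/mol above that of the hydrogen member.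

Now the two transition states. Charges are IAO charges and bond orders are Wiberg bond orders in the IAO basis, at B3LYP-D3(BJ)/def2-SVP. At C4, the atom that carries the change, the charge on C4 at the transition state of the nitro member, 0.04 e, is more positive than that at the transition state of the hydrogen member, -0.12 e. Turning to the two forming bonds, the two members are about the same in the mean share of their change in bond order that the two forming bonds have made, the charge on C2, the charge on C5, the charge on O7 and the synchronicity, all at the transition state. The transition state is central in both members. At the end of the step, the reaction energy in electronic energy between the separate, relaxed molecules of the two sides at ωB97M-V/def2-TZVP//B3LYP-D3(BJ)/def2-SVP in the gas phase for the hydrogen member, -27.7 kcal/mol, is higher than that for the nitro member, -32.9 kcal/mol. For the two barriers at the level of the geometries, the barrier in electronic energy above the separated molecules at B3LYP-D3(BJ)/def2-SVP in the gas phase for the hydrogen member, 20.1 kcal/mol, is lower than that for the nitro member, 21.2 kcal/mol.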